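Which groups sit on the reacting atoms, and which of those atoms stand bare? The step is drawn as `COc1ccccc1-[n:5]1[n:4][n:7][c:6](C)[n:9]1>>COc1ccccc1[N-:5][N+:9]#[C:6]C.[N:4]#[N:7]`. N5 carries an aryl group: a benzene ring bonded to N5 through one of its carbons, with a methoxy group on the ring carbon next to that one. C6 carries a methyl group. N4, N7 and N9 carry no group at all. As drawn, from left to right, this step is a loss of dinitrogen from a 2,5-disubstituted tetrazole to a nitrile imine.

How are these atoms linked in the reactant? The tetrazole in `COc1ccccc1-[n:5]1[n:4][n:7][c:6](C)[n:9]1` is a five-membered ring of four nitrogen atoms and one carbon atom. Going round it, N5 is bonded to N4, N4 to N7, N7 to C6, C6 to N9, and N9 back to N5. The two atoms that carry groups, N5 and C6, are not neighbours: N9 stands between them on one side, N4 and N7 on the other. The structure as drawn has no formal charge.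

Which bonds have to go? Two bonds break and none forms as drawn: C6-N7 breaks, and N5-N4 breaks. Each of them joins an atom that carries a group to a bare one: C6 to N7 in the one, N5 to N4 in the other. N9 belongs to neither of them, and it stays bonded to N5 and to C6 on both sides of the arrow. Cutting the ring at these two places leaves two fragments: N4 with N7, and N5 with N9 and C6.

What does each fragment become? N4 and N7 leave as `N#N`, a molecule with a triple bond between its two atoms and no group on either. The other fragment is the open chain `C[C:6]#[N+:9][N-:5]c1ccccc1OC`. In it, C6-N9 is drawn as a triple bond, N9 bears a formal positive charge, and N5 bears a formal negative charge.

Where do the groups end up? The aryl group stays on N5, with its methoxy group in the same place on the benzene ring, and the methyl group stays on C6. The chain runs from the aryl group through N5, N9 and C6 to the methyl group, with bare N9 in its middle.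

Energies are electronic, at B3LYP-D3(BJ)/def2-SVP in the gas phase, counted from the minimum at the reactant end of the path; how far a bond has come means the share made of its change in Wiberg bond order between the path's two ends. 37.0 kcal/mol up to the saddle point, +17.1 kcal/mol from end to end of the path. The saddle point has C6-N7 at 1.78 Å (bond order 0.54) and N5-N4 at 2.18 Å (bond order 0.31).

68%: so far, on the mean, the two breaking bonds have come at the saddle point; over 74 steps of the class, computed alike, the median is 68%, and the middle eight tenths run from 67% to 71%: this step lies at that median. Halved at the median of their reaction energies, +20.4 kcal/mol, these steps show a median of 68% at the saddle points of the less uphill half and of 69% in the other half: in this class the two halves do not part clearly; this step is of the less uphill half. Its class beside two others computed alike, in the order of their median reaction energies; each gives that median and the median of how far the bonds have come at the saddle points: a 1,3-dipolar cycloaddition of an azomethine ylide to an alkene, 258 steps: -43.0 kcal/mol, 27%; a Claisen-type [3,3]-sigmatropic rearrangement of an allyl vinyl or allyl aryl ether, sulfide or amine, 2,117 steps: -16.3 kcal/mol, 44%; this step's class, 74 steps: +20.4 kcal/mol, 68%.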